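How high is the barrier in each of the two structures on our board? We begin with the drawings and leave every energy aside for now. On the left we put `O=C1N(Cc2cccs2)C(=O)[CH2:4][N:6]([C:2]([c:1]2cc3ccccc3[nH]2)=[O:5])[CH2:3]1`, molecule A, and on the right `Cc1cc(COc2ccc(S(=O)(=O)N(C)C3(CC(=O)NO)[CH2:7][N:10]([C:8](=[O:11])[CH3:12])[CH2:9]3)cc2)c2ccccc2n1`, molecule B. Each shows a turn around the bond from carbon to nitrogen in a tertiary amide. We look at the moving part first: in both drawings a carbonyl carbon sits on a ring nitrogen, and the other two neighbours of that nitrogen are ring methylene carbons. That gives each amide nitrogen two ring arms and leaves no hydrogen on it.

The differences lie in what surrounds it. In molecule A, N6 belongs to a six-membered ring in which C3 and C4 each lead to a ring carbonyl carbon, and those carbonyls flank a second ring nitrogen carrying a methylene bonded to a thiophene. C2 holds C1, a ring carbon of an indole, bonded to the indole nitrogen. In molecule B, N10 belongs to a four-membered ring with C7, C9 and one further carbon, and that carbon carries a sulfonamide nitrogen and an arm ending in a hydroxamic acid. The sulfonyl group leads through a benzene ring and an ether to a methylquinoline. C8 holds the methyl carbon C12. The geometries and energies rest on a neural network potential, OrbMol v2.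

We walk molecule A first, from one end of the path to the other. The side of O5 of molecule A is held by C4 at the start and by C3 at the end. C4 and C3 of molecule A are alike in the drawing, so any gap between the ends comes from the shape of the rest. A turn about C2-C1 of molecule A comes with the motion. C2-N6 of molecule A reads 1.44 Å at the transition state, against 1.38 Å at the start and 1.38 Å at the end. The scale is gas-phase electronic energy, from the starting form. The end minus the start of molecule A is 0.0 kcal/mol, too little to call one the lower. Up the path we read a climb of 10.2 kcal/mol to the saddle point for molecule A. Each barrier comes from one starting conformer only.

We repeat the walk on molecule B, whose acyl side carries a methyl in place of an indole. The side of O11 of molecule B is held by C9 at the start and by C7 at the end. The drawing makes C9 and C7 of molecule B equivalent: the two ends differ only in how the rest is folded. OrbMol v2 approximates ωB97M-V in def2-TZVPD. The torsion O11-C8-N10-C9 of molecule B is about -25° at the start, 53° at the saddle and about -150° at the end. The dihedral angle O11-C8-N10-C7 of molecule B moves from about -150° through -49° in the transition structure to about -20°. At the saddle point both groups on N10 of molecule B lean toward O11, one on each face of the carbonyl plane. At the start C8-N10 of molecule B is 1.36 Å, at the transition state 1.44 Å, at the end 1.37 Å. The total of the bond angles around N10 of molecule B is 344° at the start, about 320° in the transition structure and 345° at the end. C8-O11 of molecule B is 1.22 Å at the start, 1.21 Å at the saddle point and 1.21 Å at the end. C8-C12 of molecule B reads 1.50 Å at the transition state, against 1.51 Å at the start and 1.51 Å at the end. The end of molecule B lies at 0.1 kcal/mol against the start, which counts as level. On the board we write a climb of 15.9 kcal/mol to the saddle point for molecule B.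

Now we set the two climbs side by side. Molecule A passes over a barrier 5.7 kcal/mol lower than that of molecule B. The drawings still carry their differences: a six-membered ring against a four-membered ring, an indole against a methyl. These are different molecules, so a gap in barrier need not come from the axis alone. We add a last note about the paths themselves. A single transition state was found in each molecule, and others may exist.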